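`c1(C(C)=O)c2OC(C)(C)C=Cc2[c:9](cc1OC)[O-:1].c1(F)ccc([CH2:2][Br:8])cc1`

How high is the barrier for putting O1 on C2 in place of Br8?

The reaction as drawn: `c1(C(C)=O)c2OC(C)(C)C=Cc2[c:9](cc1OC)[O-:1].c1(F)ccc([CH2:2][Br:8])cc1>>Fc1ccc(cc1)[CH2:2][O:1][c:9]1c2C=CC(C)(Oc2c(c(c1)OC)C(=O)C)C.[Br-:8]`.

The step is a halide displacement at carbon by an aryloxide.

Reading the drawing: one bond forms, O1-C2, and one breaks, C2-Br8. O1 carries the formal negative charge and sits on the ring carbon C9. One neighbour of C9 is a ring carbon bearing hydrogen; the other is a fusion carbon shared with the second ring. On the benzene ring, the acetyl group stands opposite C9, and a methoxy group stands next to the acetyl group. The fused ring is six-membered and holds an oxygen, a carbon with two methyl groups and a carbon-carbon double bond. On the other partner, C2 is a methylene carbon joining Br8 to a fluorophenyl ring.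

Open questions: how long are the two bonds at the saddle point, how straight is the line through O1, C2 and Br8, how far has each bond changed, and which partner gives up charge?

The saddle point has O1-C2 of length 2.06 Å and C2-Br8 at 2.47 Å at the saddle point, with an angle O1-C2-Br8 of 165° at the saddle point. For comparison, the reactant side has C2-Br8 at 1.97 Å at the reactant end, and the product side has O1-C2 at 1.44 Å at the product end of the path.

Note for later: GFN2-xTB gave both the charges and the Wiberg bond orders. In those terms, the two reacting bonds come out as a bond order of 0.29 for O1-C2 in the transition structure and a bond order of 0.47 for C2-Br8. C9-O1, drawn single on both sides, comes out with a bond order of 1.34 for C9-O1.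

Which partner gives electrons? The substrate has given up charge at the transition state, and the fluorobenzyl bromide has taken up charge at the transition state.

Now the energy.

The origin of both geometries and energies is OrbMol v2, which is a neural network potential.

Barriers count from the two partners' complex, in gas-phase electronic energy, save where noted.

The calculation gives the step a 15.6 kcal/mol barrier. The path was traced from a single initial conformer. The potential aims to copy ωB97M-V/def2-TZVPD.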